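The dipole `[CH2-:6]/[N+:1](C)=[CH:7]\[C:2](C)=[O:5]` carries an acetyl group on C7 and a bare methylene end at C6, with N1 between them. Its partner is one of two alkenes, `[CH2:3]=[C:4](C)CO` or `[CH2:3]=[C:4](C)OC`. Each alkene has a bare methylene end, C3, and a carbon, C4, that bears a methyl group. For the hydroxymethyl member the reaction is drawn as `C/[N+:1]([CH2-:6])=[CH:7]/[C:2](C)=[O:5].C[C:4](CO)=[CH2:3]>>C[N:1]1[CH2:6][C@:4](C)(CO)[CH2:3][C@@H:7]1[C:2](C)=[O:5]`, and for the methoxy member as `C/[N+:1]([CH2-:6])=[CH:7]/[C:2](C)=O.CO[C:4](C)=[CH2:3]>>CO[C@@:4]1(C)[CH2:6][N:1](C)[C@@H:7]([C:2](C)=O)[CH2:3]1`. Two bonds form, C7-C3 and C6-C4.

What is changed, and where does it sit? The one change is the second group on C4, an atom that gains a bond: a hydroxymethyl group in one member, a methoxy group in the other.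

What should this change do? The forecaster reasoned that the acetyl group would pull electron density out of the dipole. It argued that the rate should depend on how well the alkene can push electron density into the dipole. The methoxy oxygen was expected to raise the alkene's occupied orbital and to stabilize positive character at C4. The saturated carbinol carbon should give the dipole little help. A contact from the hydroxyl hydrogen to O5 might win back part of that deficit. The forecaster judged that the oxygen's effect should outweigh this contact. It concluded that the methoxy member should have the lower barrier and that the gap should stay narrow.

Unless something else is named, barriers are counted from the separated molecules and given in electronic energy, in the gas phase, at ωB97M-V/def2-TZVP//B3LYP-D3(BJ)/def2-SVP. On the order of the two members: the blind forecast that the methoxy member would have the lower barrier does not hold: the barrier in electronic energy above the separated molecules at ωB97M-V/def2-TZVP//B3LYP-D3(BJ)/def2-SVP in the gas phase for the hydroxymethyl member, 3.5 kcal/mol, is lower than that for the methoxy member, 12.7 kcal/mol. The blind forecast of 3.0 kcal/mol for the gap by which the methoxy member would lie below the other, both barriers taken in electronic energy above the separated molecules at ωB97M-V/def2-TZVP//B3LYP-D3(BJ)/def2-SVP in the gas phase, came out 12.2 kcal/mol too large. In the calculation, the barrier in electronic energy above the separated molecules at ωB97M-V/def2-TZVP//B3LYP-D3(BJ)/def2-SVP in the gas phase of the hydroxymethyl member lies 9.2 kcal/mol below that of the methoxy member. A second computed pair comes with it: the barrier in electronic energy above the separated molecules at B3LYP-D3(BJ)/def2-SVP in the gas phase for the hydroxymethyl member, -2.8 kcal/mol, is lower than that for the methoxy member, 7.7 kcal/mol.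

What do the two transition states look like? The charges are IAO charges and the bond orders are of Wiberg's kind, in the IAO basis, at B3LYP-D3(BJ)/def2-SVP. The changed group stands on C4. The bond to ask about next is C6-C4. Here C6-C4 at the transition state of the hydroxymethyl member, 2.17 Å, is longer than that bond at the transition state of the methoxy member, 2.12 Å. At the other new bond, C7-C3 at the transition state of the methoxy member, 2.43 Å, is shorter than that bond at the transition state of the hydroxymethyl member, 2.50 Å.

How do the two bonds compare inside each member? For the methoxy member, C7-C3 at the transition state of the methoxy member, 2.43 Å, is longer than C6-C4, 2.12 Å. For the hydroxymethyl member, C7-C3 at the transition state of the hydroxymethyl member, 2.50 Å, is longer than C6-C4, 2.17 Å, and C6-C4 is further along than C7-C3 at the transition state of the hydroxymethyl member. On the position along the path, the transition state is early in both members.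

Where does the step end? Across the whole step, the reaction energy in electronic energy between the separate, relaxed molecules of the two sides at ωB97M-V/def2-TZVP//B3LYP-D3(BJ)/def2-SVP in the gas phase for the methoxy member, -51.6 kcal/mol, is higher than that for the hydroxymethyl member, -60.2 kcal/mol.

What sits on the reacting carbons? At the carbon bearing the changed group, the charge on C4 at the transition state of the hydroxymethyl member, -0.02 e, is more negative than that at the transition state of the methoxy member, 0.19 e. On the dipole's two ends, the two members are about the same in the charge on C7 and the charge on C6, all at the transition state. The remaining alkene carbon comes next, and there the charge on C3 at the transition state of the hydroxymethyl member, -0.30 e, is more positive than that at the transition state of the methoxy member, -0.36 e.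

Does the charge on C3 go along with the barrier here?

In this pair the lower barrier in electronic energy above the separated molecules at ωB97M-V/def2-TZVP//B3LYP-D3(BJ)/def2-SVP in the gas phase goes with the less negative charge on C3 at the transition state.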